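`[CH:1]#[N+:7][S-:2].CC[C:3](C(C)(C)C)=[O:8]`

Which bonds have to be made and which broken among C1-O8, S2-C3, C1-N7 and O8-C3? Read them off the reaction as drawn: `[CH:1]#[N+:7][S-:2].CC[C:3](C(C)(C)C)=[O:8]>>CC[C@:3]1(C(C)(C)C)[S:2][N:7]=[CH:1][O:8]1`. The step drawn here, read from left to right, is a 1,3-dipolar cycloaddition of a nitrile sulfide to a carbonyl group.

What are you looking at on the left? The nitrile sulfide is a chain of three heavy atoms. C1 bears one hydrogen and is joined to N7 by a triple bond. N7 carries the formal positive charge and is bonded to S2, and S2, at the other end of the chain, carries the formal negative charge. The second molecule is a ketone. Its carbonyl carbon, C3, has a double bond to O8 and bears an ethyl group and a tert-butyl group.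

So what has to be made? C1-O8 forms, and S2-C3 forms. These two new bonds join the ends of the chain to the two atoms of the carbonyl group: C1 goes to the oxygen, S2 to the carbon. And what has to be broken? Look through the drawing and you will find that no atom loses a partner. Two bonds lose order instead: C1-N7 drops to a double bond, and O8-C3 drops to a single bond.

What is new on the right? You now have a five-membered ring of C3, S2, N7, C1 and O8, and the formal charges are gone. C3 now bears four different groups: ethyl, tert-butyl, S2 and O8. It is a stereocentre, drawn here as one configuration.

The geometries come from B3LYP-D3(BJ)/def2-SVP; the barriers, electronic energies in the gas phase, count from the separated molecules. The barrier of this step: 12.3 kcal/mol at B3LYP/def2-SVP; 3.1 kcal/mol at B3LYP-D3(BJ)/def2-SVP; the move, -9.2 kcal/mol. Eight of ten of the 42 steps of its class computed alike show a move between -8.9 kcal/mol and -5.9 kcal/mol, with a median of -7.5 kcal/mol: this step lies under the lower end of that span. In eight of ten or more of these steps the class's median, added to the barrier at B3LYP/def2-SVP, gave the barrier at B3LYP-D3(BJ)/def2-SVP to within 1.6 kcal/mol: on a next step of the class computed alike allow for that much. For this step the sum did not come within the allowance: 4.8 kcal/mol, 1.7 kcal/mol from its barrier at B3LYP-D3(BJ)/def2-SVP; taken as it is, the barrier at B3LYP/def2-SVP misses that at B3LYP-D3(BJ)/def2-SVP by 9.2 kcal/mol; this step is one of the 42 steps counted.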